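`FC(F)[C:1]#[N+:6][S-:5].COC[CH:7]=[C:8](C)C`

Let us begin with what stays the same in both reactions: the partner `COC[CH:7]=[C:8](C)C`, with its carbon-carbon double bond between C7 and C8, and the chain of C1, N6 and S5 that meets it. We put one reaction on the board, `FC(F)[C:1]#[N+:6][S-:5].COC[CH:7]=[C:8](C)C>>COC[C@H:7]1[C:1](C(F)F)=[N:6][S:5][C:8]1(C)C`, and read it across. C1-C7 forms, S5-C8 forms, C1-N6 drops from a triple to a double bond, and C7-C8 drops to a single bond, in the same step. The chain closes onto C7 and C8, so the product carries a five-membered ring. Every one of those statements is true of both reactions.

Now the one change. The group on C1 is difluoromethyl in one member, `FC(F)[C:1]#[N+:6][S-:5]`, and methyl in the other, `C[C:1]#[N+:6][S-:5]`. C1 is itself a reacting atom, one end of the new C1-C7 bond, so the varied group sits directly on an atom that gains a bond. S5, the other atom of the chain that gains a bond, stands two bonds away from C1, across N6.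

We have three things to ask. What does this swap do to the barrier? Does the bond at C1 respond, the bond at S5, or both? And where does each reaction end?

We fix our terms before any energy: the level is ωB97M-V/def2-TZVP//B3LYP-D3(BJ)/def2-SVP in the gas phase and the energies are given in electronic energy, unless something else is named; a barrier is counted from the separated molecules. In the calculation, going from the difluoromethyl member to the methyl member raises the barrier in electronic energy above the separated molecules at ωB97M-V/def2-TZVP//B3LYP-D3(BJ)/def2-SVP in the gas phase by 3.9 kcal/mol, from 6.6 kcal/mol to 10.5 kcal/mol. Beside that we put a second pair of barriers: the barrier in electronic energy above the separated molecules at B3LYP-D3(BJ)/def2-SVP in the gas phase for the difluoromethyl member, -0.1 kcal/mol, is lower than that for the methyl member, 4.7 kcal/mol.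

Now we stand in front of each transition state and take the bonds one at a time. For anything we say about how far a bond has changed, bond orders are Wiberg bond orders in the IAO basis, at B3LYP-D3(BJ)/def2-SVP. We start at C1, where the group sits, with C1-C7. On that bond, the two members are about the same in the C1-C7 distance and the share of its change in bond order that C1-C7 has made, all at the transition state. The next bond to ask about is S5-C8, at the other end of the chain. How long is it in each optimised structure? S5-C8 at the transition state of the methyl member, 2.78 Å, is shorter than that bond at the transition state of the difluoromethyl member, 3.05 Å. And how far has it come in bond order? Here the share of its change in bond order that S5-C8 has made at the transition state of the difluoromethyl member, 18%, is smaller than that at the transition state of the methyl member, 26%. Along the path, the transition state is early in both members.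

Where does each reaction end? Both end in the five-membered ring. For the computed products, the reaction energy in electronic energy between the separate, relaxed molecules of the two sides at ωB97M-V/def2-TZVP//B3LYP-D3(BJ)/def2-SVP in the gas phase for the difluoromethyl member, -62.5 kcal/mol, is lower than that for the methyl member, -50.5 kcal/mol.

Does the barrier go along with the S5-C8 distance at the transition state?

In this pair the lower barrier in electronic energy above the separated molecules at ωB97M-V/def2-TZVP//B3LYP-D3(BJ)/def2-SVP in the gas phase goes with the longer S5-C8 distance at the transition state.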